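`C[N+:3]([C-:8](c1cc(F)cc(F)c1)[CH:5]=[CH2:2])=[CH2:9]`

One bond has to be made, C9-C2, and no bond has to be broken outright; the two ends of the step stand on the board: `C[N+:3]([C-:8](c1cc(F)cc(F)c1)[CH:5]=[CH2:2])=[CH2:9]>>C[N:3]1[C:8](c2cc(F)cc(F)c2)=[CH:5][CH2:2][CH2:9]1`. As drawn, from left to right, this step is a 1,5-electrocyclisation of a C-vinyl azomethine ylide.

Let us read the left-hand side slowly. N3 carries a methyl group, a double bond to the methylene carbon C9 and a single bond to C8, and it bears the formal positive charge. C8 bears the formal negative charge, and it holds the difluorophenyl ring and a single bond to C5. C5 is joined by a double bond to the methylene carbon C2. The chain of heavy atoms therefore runs C9, N3, C8, C5, C2, with a methylene carbon at each end.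

On the right-hand side C9 and C2 are bonded, and the chain has become a ring. The product holds a five-membered ring of one nitrogen and four carbon atoms. Its drawing carries no formal charge. C8-C5 rises to a double bond. N3-C9 drops to a single bond. C5-C2 drops to a single bond. The methyl group stays on N3 and the difluorophenyl ring stays on C8. The drawing names the atoms at the two ends of the step, and the path between them is what we now ask about.

Two conventions come in here. What follows is electronic energy at B3LYP-D3(BJ)/def2-SVP in the gas phase wherever nothing else is named, with each barrier counted from the minimum at the reactant end of the path. By bond order is meant the Wiberg bond order in the IAO basis, by charge the IAO charge.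

Now the path. The path runs in one stage. Let us keep our eyes on C9 and C2, the two methylene carbons: at 25% of the stretch of the path in which the bonds change the electronic energy at B3LYP-D3(BJ)/def2-SVP in the gas phase is 8.1 kcal/mol above the minimum at the reactant end of the path, with C9-C2 at 2.50 Å (bond order 0.35).

Where does the transition state lie? The transition state lies at 31% of the stretch of the path in which the bonds change. Judged by how far the bond change has come at the transition state, 31% (under 40% early, over 60% late), the transition state is early; the per cent of the stretch says where it lies on the way, which is another measure.

How high is the climb to that saddle point? The calculation gives a barrier in electronic energy above the minimum at the reactant end of the path at B3LYP-D3(BJ)/def2-SVP in the gas phase that comes to 8.3 kcal/mol. Beside it stands a barrier in electronic energy above the minimum at the reactant end of the path at ωB97M-V/def2-TZVP//B3LYP-D3(BJ)/def2-SVP in the gas phase that comes to 7.2 kcal/mol.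

Which point of the stretch marks the middle of the change in C9-C2? C9-C2 reaches half of its change at 45% of the stretch of the path in which the bonds change.

Let us look once more at C9 and C2: at 77% of the stretch of the path in which the bonds change the electronic energy at B3LYP-D3(BJ)/def2-SVP in the gas phase is 12.6 kcal/mol below the minimum at the reactant end of the path, with C9-C2 at 1.96 Å (bond order 0.87).

At 77% of that stretch the path is not yet at its end: the energy there lies 27.9 kcal/mol above the minimum at the product end of the path. The step has a reaction energy in electronic energy between the minima at the two ends of the path at B3LYP-D3(BJ)/def2-SVP in the gas phase that comes to -40.5 kcal/mol.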